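Start with what sits on the reacting atoms in `[H]/N=[C:7](\[C:8]#C)[NH:3][C:6](C)=O`. C7 is the busy centre of the molecule. It carries a nitrogen with a hydrogen on it, joined by a double bond. It also carries the alkyne through C8, and it carries N3 through a single bond. N3 has one hydrogen and the acetyl group. The carbonyl carbon of that acetyl group is C6, which bears the methyl group and the oxygen. C8 is the inner alkyne carbon, and the outer alkyne carbon bears a hydrogen. As drawn, C6 and C8 sit on opposite sides of the chain, with N3 and C7 between them.

Written out, the step is `[H]/N=[C:7](\[C:8]#C)[NH:3][C:6](C)=O>>C#[C:8][C:6](C)=O.N=[C:7]=[NH:3]`. The acetyl group leaves N3 and the alkyne leaves C7. The two join to give `C#[C:8][C:6](C)=O`, and what stays behind is `N=[C:7]=[NH:3]`. C6-C8 forms, while C7-C8 and N3-C6 break. N3-C7 rises to a double bond. The reacting atoms C6, C7, C8 and N3 make up a ring of four atoms in the transition state.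

The forecaster reasoned that a four-centre shift of this kind would be costly because the new bond would have to be made at a weakly nucleophilic alkyne carbon. The forecaster judged C6 an electrophilic carbon and N3 a reasonable leaving partner. It expected the acetyl shift to open the path. That shift would mean C6-C8 forming and N3-C6 loosening. C7-C8 should stay essentially intact at the saddle point. Only once the acetyl group had settled on C8 would C7-C8 lengthen. The path should therefore run in two stages with a long second phase of bond cleavage. The forecaster guessed that the transition state would sit roughly midway.

Now for the calculation. For its energies, barriers are counted from the minimum at the reactant end of the path; unless something else is named they are given in electronic energy, in the gas phase, at B3LYP-D3(BJ)/def2-SVP. Charges are IAO charges and bond orders are Wiberg bond orders in the IAO basis.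

On the climb, look at the three bonds around C8 and C6: the new one between them, the one from C8 back to C7, and the one from C6 back to N3. 51% into the stretch of the path in which the bonds change, the electronic energy at B3LYP-D3(BJ)/def2-SVP in the gas phase stands at 72.2 kcal/mol above the minimum at the reactant end of the path; C6-C8 is 1.85 Å long (bond order 0.41), C7-C8 is 1.83 Å long (0.61), N3-C6 is 1.60 Å long (0.75).

Where does the top of the climb lie? The transition state lies at 62% of the stretch of the path in which the bonds change. The blind forecast that the transition state would be central holds: judged by how far the bond changes have come, the transition state is central.

How high is that top? The calculation puts the step at an 80.5 kcal/mol barrier in electronic energy above the minimum at the reactant end of the path at B3LYP-D3(BJ)/def2-SVP in the gas phase. Alongside it stands an 83.1 kcal/mol barrier in electronic energy above the minimum at the reactant end of the path at ωB97M-V/def2-TZVP//B3LYP-D3(BJ)/def2-SVP in the gas phase. Now the height: the blind forecast of 48.0 kcal/mol for the barrier in electronic energy above the minimum at the reactant end of the path at B3LYP-D3(BJ)/def2-SVP in the gas phase lies 32.5 kcal/mol under the calculated value.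

Do the bonds change together or one after the other? The two bonds at C8 are the place to begin. Along the path C7-C8 and C6-C8 change together. C6-C8 is half changed at 56% of the stretch of the path in which the bonds change, and C7-C8 is half changed at 54% of that stretch. The bond from C6 to N3 has its own mark: N3-C6 is half changed at 64% of that stretch. At the transition state, N3-C6 is less advanced than C7-C8. The guess that C7-C8 would stay essentially intact at the saddle point does not hold: that bond is already more than half changed there. As for the sequence of the two breaking bonds, the blind forecast that N3-C6 would change before C7-C8 along the path has the numbers leaning against it: they put C7-C8 ahead, though not by enough on every measure for a firm call.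

How many stages does the path run in? The forecast that the path would run in two stages does not hold: along the path the bonds change in one stage.

Past the saddle point, look again at the same three bonds around C8 and C6. 76% into the stretch of the path in which the bonds change, the electronic energy at B3LYP-D3(BJ)/def2-SVP in the gas phase stands at 69.8 kcal/mol above the minimum at the reactant end of the path; C6-C8 is 1.59 Å long (bond order 0.85), C7-C8 is 2.25 Å long (0.09), N3-C6 is 1.83 Å long (0.36). At 76% of that stretch the path is not yet at its end: the energy there lies 42.5 kcal/mol above the minimum at the product end of the path. The step has a reaction energy of 27.3 kcal/mol in electronic energy between the minima at the two ends of the path at B3LYP-D3(BJ)/def2-SVP in the gas phase.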